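What can be read off the drawing before any number? The vinyl member is `C=C[N:5]=[N+:6]=[N-:9].FC(F)(F)C[C:8]#[CH:1]>>C=C[n:5]1[n:6][n:9][cH:1][c:8]1CC(F)(F)F`, and the other member puts `[N-:9]=[N+:6]=[N:5]c1ccccc1Cl` in place of the vinyl azide. The alkyne is the same in both, with a trifluoroethyl group on C8 and a hydrogen on C1. Two bonds form, N5-C8 and N9-C1. The product ring has five atoms. The group that varies stands on N5, an atom that gains a bond, and in the product it sits next to the carbon bearing the trifluoroethyl group.

What should the swap from vinyl to 2-chlorophenyl do? The forecaster reasoned that the trifluoroethyl group would pull the alkyne orbitals down. It reasoned that the filled azide orbital should then donate into the empty alkyne orbital. A vinyl group on N5 was expected to keep that filled orbital high. The 2-chlorophenyl group should be a poorer donor, and its chlorine should twist the ring and add withdrawal of its own. That should raise the barrier for the aryl case. It argued that the twisted ring would also press on the trifluoroethyl group in the forming ring. The forecaster concluded that the vinyl member would have the lower barrier by a margin it named.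

Here the level is ωB97M-V/def2-TZVP//B3LYP-D3(BJ)/def2-SVP in the gas phase, energies are told in electronic energy and a barrier is measured from the separated molecules, save where something else is named. The blind forecast that the vinyl member would have the lower barrier does not hold: the barrier in electronic energy above the separated molecules at ωB97M-V/def2-TZVP//B3LYP-D3(BJ)/def2-SVP in the gas phase for the vinyl member, 20.2 kcal/mol, is higher than that for the 2-chlorophenyl member, 17.1 kcal/mol. What separates the two members? The barrier in electronic energy above the separated molecules at ωB97M-V/def2-TZVP//B3LYP-D3(BJ)/def2-SVP in the gas phase of the 2-chlorophenyl member lies 3.1 kcal/mol below that of the vinyl member. On the size of that gap, the blind forecast of 1.5 kcal/mol for the gap by which the vinyl member would lie below the other, both barriers taken in electronic energy above the separated molecules at ωB97M-V/def2-TZVP//B3LYP-D3(BJ)/def2-SVP in the gas phase, came out 4.6 kcal/mol too large.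

What has to be known next is how each transition state is built. By bond order is meant the Wiberg bond order in the IAO basis, by charge the IAO charge, at B3LYP-D3(BJ)/def2-SVP. The changed group stands on N5. The bond to look at is N5-C8, and then N9-C1. How do these two stand against each other in the vinyl member? At the transition state of the vinyl member, N9-C1 and N5-C8 are about equally far along. Does the change of group on N5 touch the progress of these bonds, or the charges on the four atoms that join up? The two members are about the same in the share of its change in bond order that N5-C8 has made, the share of its change in bond order that N9-C1 has made, the charge on N5, the charge on N9, the charge on C8 and the charge on C1, all at the transition state. And where on the path does the saddle point sit? The transition state is early in both members.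

Where does each step end? The reaction energy in electronic energy between the separate, relaxed molecules of the two sides at ωB97M-V/def2-TZVP//B3LYP-D3(BJ)/def2-SVP in the gas phase for the vinyl member, -71.7 kcal/mol, is higher than that for the 2-chlorophenyl member, -74.9 kcal/mol. One check remains: what does the method that supplied the geometries say on its own? The barrier in electronic energy above the separated molecules at B3LYP-D3(BJ)/def2-SVP in the gas phase for the vinyl member, 13.9 kcal/mol, is higher than that for the 2-chlorophenyl member, 12.3 kcal/mol.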